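`C/[CH:9]=[C:3](\C)N.C[CH2:5][CH:7]=O`

The bonds that have to be made and broken in this step lie between the labelled atoms C3, C5, C7 and C9 of the reaction `C/[CH:9]=[C:3](\C)N.C[CH2:5][CH:7]=O>>C[CH:9]([C:3](C)(N)[CH:7]=O)[CH2:5]C`. The steps of its class are taken from two public data sets and computed anew: those in which the same pattern of bonds between the same elements forms, breaks and changes in order. One reactant, `C/[CH:9]=[C:3](\C)N`, is an enamine with a chain of four carbon atoms, and its carbon-carbon double bond joins C3 to C9. C3 bears a methyl group and an amino group, and C9 bears a methyl group and one hydrogen. The two methyl groups are drawn on the same side of the double bond, so the amino group stands across from the methyl group of C9. The other reactant, `C[CH2:5][CH:7]=O`, is propanal. C7 is its aldehyde carbon, with one hydrogen and a double bond to oxygen, and C5 is the methylene carbon attached to C7, which carries the terminal methyl group. Two bonds form and one breaks in the same step. C5-C7, the single bond between the ethyl group and the formyl group of propanal, breaks. C5-C9 forms, C7-C3 forms, and C3-C9 drops to a single bond. Every hydrogen stays on its carbon as drawn, and the carbon-oxygen double bond and the amino group appear on both sides of the reaction. In the product, `C[CH:9]([C:3](C)(N)[CH:7]=O)[CH2:5]C`, C3 bears the methyl, amino and formyl groups, and C9 bears a methyl group, an ethyl group and one hydrogen. C3 and C9 are each bonded to four different groups, and the drawing assigns neither a configuration. At the saddle point, the reacting atoms C3, C9, C5 and C7 make up a ring of four atoms. Barriers from the separated molecules, in electronic energy, in the gas phase, on geometries optimised at B3LYP-D3(BJ)/def2-SVP. At B3LYP/def2-SVP this step's barrier is 74.6 kcal/mol, at B3LYP-D3(BJ)/def2-SVP 66.1 kcal/mol: a move by -8.5 kcal/mol. Its class, 189 steps computed alike, has a median of -7.1 kcal/mol for that change, with eight of ten from -8.6 kcal/mol to -5.6 kcal/mol: this step lies inside that span. Add the class's median to a barrier at B3LYP/def2-SVP: in eight of ten or more of these steps the sum lay within 1.5 kcal/mol of the barrier at B3LYP-D3(BJ)/def2-SVP; on a next step of the class allow for as much. For this step the sum is 67.5 kcal/mol and the barrier at B3LYP-D3(BJ)/def2-SVP 66.1 kcal/mol: 1.4 kcal/mol apart, within the allowance; without the median added the miss is 8.5 kcal/mol; this step is one of the 189 steps counted.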